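The bonds to settle stand in `C[C:4](=[CH2:5])[CH2:6][O:8][S@@:7](=O)C1CCC1>>C[C:4]([CH2:5][S:7](=O)(C1CCC1)=[O:8])=[CH2:6]`: C5-S7 forms and C6-O8 breaks. As drawn, from left to right, this step is a [2,3] rearrangement of an allyl sulfinate to an allyl sulfone.

I read the rest off the drawing. C6 starts on O8 and ends free of it. S7 starts on O8 and ends on C5 as well. C4-C6 rises to a double bond. C5-C4 drops to a single bond. O8-S7 rises to a double bond. The four-membered carbon ring stays on S7 throughout. At the transition state the reacting atoms form a ring of five atoms.

So one saddle point stands between these two structures. How high is it? How far does its number move with the kind of energy? How far with the level? Where does the step end?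

I fix my terms now: unless something else is named, an energy here is an electronic energy at ωB97M-V/def2-TZVP on geometries from B3LYP-D3(BJ)/def2-SVP in the gas phase and a barrier is counted from the reactant at its lowest located minimum. On those terms the saddle point stands at a barrier of 37.6 kcal/mol in electronic energy above the reactant at its lowest located minimum at ωB97M-V/def2-TZVP//B3LYP-D3(BJ)/def2-SVP in the gas phase.

I take the kinds of energy one at a time. Zero-point energy comes in, and I have a barrier of 36.2 kcal/mol in electronic energy with zero-point energy above the reactant at its lowest located minimum at ωB97M-V/def2-TZVP//B3LYP-D3(BJ)/def2-SVP in the gas phase. Enthalpy is next, with a barrier of 36.0 kcal/mol in enthalpy above the reactant at its lowest located minimum at ωB97M-V/def2-TZVP//B3LYP-D3(BJ)/def2-SVP in the gas phase. Then free energy, where I write down a barrier of 37.0 kcal/mol in free energy (harmonic, 1 atm) above the reactant at its lowest located minimum at ωB97M-V/def2-TZVP//B3LYP-D3(BJ)/def2-SVP in the gas phase.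

The treatment after Grimme places each vibration's entropy between that of a harmonic oscillator and that of a free rotor, and the softer the vibration, the closer to the rotor, while zero-point energy and enthalpy stay harmonic. With it I have a barrier of 36.6 kcal/mol in free energy (low modes after Grimme, 1 atm) above the reactant at its lowest located minimum at ωB97M-V/def2-TZVP//B3LYP-D3(BJ)/def2-SVP in the gas phase.

The standard state comes next. Harmonic modes give a barrier of 37.0 kcal/mol in free energy (harmonic, 1 M) above the reactant at its lowest located minimum at ωB97M-V/def2-TZVP//B3LYP-D3(BJ)/def2-SVP in the gas phase. The Grimme treatment gives a barrier of 36.6 kcal/mol in free energy (low modes after Grimme, 1 M) above the reactant at its lowest located minimum at ωB97M-V/def2-TZVP//B3LYP-D3(BJ)/def2-SVP in the gas phase.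

Now I keep the geometries and change the level. With the saddle point and the minima on both sides kept as optimised at B3LYP-D3(BJ)/def2-SVP, the barrier in electronic energy above the reactant at its lowest located minimum in the gas phase comes to 36.3 kcal/mol at B3LYP-D3(BJ)/def2-SVP, 34.0 kcal/mol at B3LYP-D3(BJ)/6-31G(d), 43.4 kcal/mol at M06-2X/6-31G(d), 39.6 kcal/mol at ωB97X-D/6-311+G(d,p) and 37.6 kcal/mol at ωB97M-V/def2-TZVP.

I hold each one against the level of the geometry. Set against B3LYP-D3(BJ)/def2-SVP, B3LYP-D3(BJ)/6-31G(d)//B3LYP-D3(BJ)/def2-SVP lowers the barrier, counted from the reactant at its lowest located minimum, by 2.3 kcal/mol; both barriers are in electronic energy in the gas phase. Next, set against B3LYP-D3(BJ)/def2-SVP, M06-2X/6-31G(d)//B3LYP-D3(BJ)/def2-SVP raises the barrier, counted from the reactant at its lowest located minimum, by 7.1 kcal/mol; both barriers are in electronic energy in the gas phase. And then, set against B3LYP-D3(BJ)/def2-SVP, ωB97X-D/6-311+G(d,p)//B3LYP-D3(BJ)/def2-SVP raises the barrier, counted from the reactant at its lowest located minimum, by 3.3 kcal/mol; both barriers are in electronic energy in the gas phase.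

That leaves the end of the step. I note a reaction energy that comes to 4.1 kcal/mol in electronic energy between the minima at the two ends of the path at B3LYP-D3(BJ)/def2-SVP in the gas phase. I close on a reaction energy that comes to -9.9 kcal/mol in electronic energy between the minima at the two ends of the path at ωB97M-V/def2-TZVP//B3LYP-D3(BJ)/def2-SVP in the gas phase.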